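As drawn in `COc1cccc([C@H:3]2[CH2:1][C:2](=O)[CH2:5]2)c1>>COc1cccc([CH:3]=[CH2:5])c1.O=[C:2]=[CH2:1]`, an aryl group and one hydrogen sit on C3, a carbonyl oxygen sits on C2, and C1 and C5 are methylene carbons. The step drawn here, read from left to right, is a [2+2] cycloreversion of a cyclobutanone to a ketene and an alkene. The reactant `COc1cccc([CH:3]2[CH2:1][C:2](=O)[CH2:5]2)c1` has a four-membered ring in which C2 is bonded to C1 and to C5, and C3 is bonded to those same two methylene carbons. The aryl group is a benzene ring with a methoxy group meta to the carbon attached to C3. Two ring bonds break, C1-C3 and C5-C2, and they lie on opposite edges of the ring. C1-C2 rises to a double bond. C3-C5 rises to a double bond. The ketene `[CH2:1]=[C:2]=O` is made up of C1, C2 and the oxygen on C2, with C1 as its methylene end. The alkene `[CH2:5]=[CH:3]c1cccc(OC)c1` is made up of C3, C5 and the aryl group, with C5 as its methylene end. A solvent model enters by single points alone, on the geometries optimised in the gas phase; all barriers rest on electronic energies from B3LYP-D3(BJ)/def2-SVP; a barrier is counted from the reactant at its lowest located minimum. The barrier of this step is 37.5 kcal/mol in a conductor-like polarizable continuum model of acetonitrile, 38.8 kcal/mol in the SMD (solvation model based on density) continuum model of acetonitrile: a change of +1.3 kcal/mol. Taking the 53 counted steps of the class together, the median of the shifts is +1.1 kcal/mol, and +0.8 kcal/mol to +1.4 kcal/mol is the span of eight in ten; this step belongs to those counted and lies within that span. When a further step of the class is taken up, the barrier in the conductor-like model of acetonitrile plus 1.1 kcal/mol serves as the estimate of the one in the SMD model of acetonitrile, plus or minus 0.3 kcal/mol (so far does the span reach from its median); the margin is on the shift alone, not on how true either model is. Worked through for this step, 37.5 kcal/mol plus 1.1 kcal/mol equals 38.6 kcal/mol; the calculation in the SMD model of acetonitrile gives 38.8 kcal/mol, a distance of 0.2 kcal/mol, inside the margin; without the 1.1 kcal/mol of the rule the gap is 1.3 kcal/mol.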